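In `C1CO[B:8]([CH2:6][CH:3]=[CH2:5])O1.CCC[CH:2]=[O:9]>>CCC[C@@H:2]([CH2:5][CH:3]=[CH2:6])[O:9][B:8]1OCCO1`, a boron atom in a five-membered ring and an allyl chain stand in one molecule, and a propyl chain stands next to the carbonyl group of the other. The step drawn here, read from left to right, is an allylboration of an aldehyde.

In `C1CO[B:8]([CH2:6][CH:3]=[CH2:5])O1`, B8 carries two ring oxygen atoms, joined to each other through a two-carbon bridge, and the methylene carbon C6 as its third substituent. C6 is joined to the methine carbon C3, and C3 is joined to the terminal methylene carbon C5 through a double bond. As drawn, B8 has three neighbours and no formal charge. The other molecule, `CCC[CH:2]=[O:9]`, is butanal: C2 bears a hydrogen atom and the propyl chain, and it is joined to O9 through a double bond.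

Two bonds form. C5-C2 forms between the allyl terminus that has no bond to boron and the carbonyl carbon, and B8-O9 forms between boron and the carbonyl oxygen. C6-B8 breaks. C3-C6 rises to a double bond, C5-C3 drops to a single bond, and O9-C2 drops to a single bond. In the calculation, C2, O9, B8, C6, C3 and C5 make up a ring of six reacting atoms at the saddle point, with the shape of a boat.

The product `CCC[C@@H:2]([CH2:5][CH:3]=[CH2:6])[O:9][B:8]1OCCO1` has a new oxygen-boron link at O9, and its five-membered boron ring is intact. C2 is now a drawn stereocentre bearing the propyl chain, a hydrogen atom, O9 and C5, and the new allyl chain on C2 ends in the methylene carbon C6.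

The geometries come from B3LYP-D3(BJ)/def2-SVP; the barriers, electronic energies in the gas phase, count from the separated molecules. At B3LYP-D3(BJ)/def2-SVP this step's barrier is 6.8 kcal/mol, at ωB97M-V/def2-TZVP 13.5 kcal/mol: a move by +6.7 kcal/mol. For that change the class's median is +7.0 kcal/mol over 56 steps computed alike; eight of ten lie between +5.5 kcal/mol and +8.9 kcal/mol; this step lies inside that span. Add the class's median to a barrier at B3LYP-D3(BJ)/def2-SVP: in eight of ten or more of these steps the sum lay within 1.9 kcal/mol of the barrier at ωB97M-V/def2-TZVP; on a next step of the class allow for as much. Tried on this step: 13.8 kcal/mol expected, 13.5 kcal/mol found at ωB97M-V/def2-TZVP: off by 0.3 kcal/mol, inside the allowance.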